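`C/[N+:9]([CH2-:8])=[CH:7]/C.CO[C:1]#[C:5]C`

The ring of atoms in which the bonds change has five members, C7, N9, C8, C1 and C5, and the reaction as drawn is `C/[N+:9]([CH2-:8])=[CH:7]/C.CO[C:1]#[C:5]C>>CO[C:1]1=[C:5](C)[C@@H:7](C)[N:9](C)[CH2:8]1`. One partner is built around N9, the centre of a chain of three atoms: N9 carries a methyl group and a formal positive charge, is double-bonded to C7 and is single-bonded to C8. C7 bears a hydrogen and a methyl group, and C8 is a methylene end with a formal negative charge. The other partner holds a triple bond between C1 and C5, with a methoxy group on C1 and a methyl group on C5. The ends of the chain add across that triple bond: C7-C5 forms between the two methyl-bearing carbons, and C8-C1 forms between the methylene end and the methoxy-bearing carbon. In the same step C7-N9 drops to a single bond and C5-C1 drops to a double bond, while no bond breaks outright. The product is a neutral five-membered ring with one nitrogen atom and one carbon-carbon double bond. C7 is now a stereocentre with four single bonds, drawn in one configuration. Of this reaction's class 33 reactions are computed by us and summarised on a card (the numbers of one class's reactions, counted together); each is, as drawn, a 1,3-dipolar cycloaddition of an azomethine ylide to an alkyne; these reactions all pair an azomethine ylide with ethyne or a disubstituted alkyne; for each the path counted is the one that takes the dipole in the form with the group on its substituted carbon end trans to its N-methyl group. The setting: electronic energy, ωB97M-V/def2-TZVP//B3LYP-D3(BJ)/def2-SVP, the gas phase; a barrier is measured from the separated molecules. With 1.2 kcal/mol as their median, eight of ten of the card's barriers fall between -4.0 kcal/mol and 3.3 kcal/mol; where a barrier bears a minus sign the saddle point lies below the separated molecules. For a member left out, the estimate by the others' median lies 2.0 kcal/mol from its calculated barrier on the mean; it comes within two kcal/mol for 58% of the members. Without this reaction in the count the card's median, its estimate, is 1.1 kcal/mol. Computed for this reaction itself, the barrier is 2.6 kcal/mol. Among the card's barriers this one lies inside the span that holds eight of ten. The estimate missed by 1.5 kcal/mol, too low; that is smaller than the card's mean error of 2.0 kcal/mol. For the two forming bonds the card keeps two counts: one of the shorter and one of the longer in each reaction; at the saddle point, the shorter forming bond (C8-C1 here) measures 2.28 Å to 2.46 Å in eight of ten of the card's reactions, 2.37 Å by the card's estimate and 2.38 Å in the calculation; the longer forming bond (C7-C5 here) measures 2.49 Å to 2.73 Å in eight of ten of the card's reactions, 2.56 Å by the card's estimate and 2.70 Å in the calculation.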